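The forecaster saw only the drawn structures and the bonds that change, and it saw no computed number. The reaction in front of it is `[CH:1]#[N+:6][CH2-:8].FC(F)[C:3]1=[CH:2]CCCC1>>FC(F)[C@@:3]12CCCC[C@@H:2]1[CH:1]=[N:6][CH2:8]2`.

The step drawn here, read from left to right, is a 1,3-dipolar cycloaddition of a nitrile ylide to an alkene.

Partner A is `[CH:1]#[N+:6][CH2-:8]`, which bears C1, N6 and C8, and partner B is `FC(F)[C:3]1=[CH:2]CCCC1`, which bears C2 and C3.

What can be read off the drawing? It asks for two new bonds, C1-C2 and C8-C3. The double bond C2-C3 drops to a single bond. C3 carries the difluoromethyl group, and C2 carries one hydrogen. The product is drawn with a five-membered ring fused to the six-membered ring, and in it C3 is bonded to four carbons.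

Which new bond should be the shorter at the transition state? The forecaster reasoned that C3 would be the harder carbon to reach because it would end up bonded to four carbons and carry the difluoromethyl group. It reasoned that C2 would be the more accessible carbon. The forecaster expected C1-C2 to stand shorter at the transition state and C8-C3 to stand clearly longer.

How far along the path should that transition state lie? The forecaster expected a strongly exothermic step with both new bonds still long at the saddle point. It concluded that the transition state would be early.

How high should the barrier be? The forecaster expected the electronic climb of a dipole onto an alkene to be small. It reasoned that the three substituents on the alkene and the difluoromethyl group would add cost at the forming carbon centre. It reasoned that bringing two molecules together would also cost entropy. The forecaster concluded that these costs would carry the free-energy barrier well above the electronic climb.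

Now the new bonds themselves. The optimised structure has C1-C2 at 2.36 Å at the transition state. The forecast of 2.25 Å for C1-C2 proved 0.11 Å too short, which counts as a hit.

The other new bond comes in with C8-C3 at 2.45 Å. The forecast of 2.55 Å for C8-C3 proved 0.10 Å too long, which counts as a hit. For scale, the path has C1-C2 at 1.52 Å at the product end of the path and C8-C3 at 1.55 Å.

How far have the bonds come at this saddle point? By bond order is meant the Wiberg bond order in the IAO basis, by charge the IAO charge, at B3LYP-D3(BJ)/def2-SVP. The two new bonds show a C1-C2 bond order of 0.28 at the transition state and a C8-C3 bond order of 0.24. The two old bonds on the list show a C2-C3 bond order of 1.57 and an N6-C8 bond order of 1.45. Counted against the two ends of the path, C1-C2 stands at 28% of its change in bond order, and C8-C3 stands at 25% of its change in bond order. The two forming bonds have made 27% of their change in bond order on average. The blind forecast that the transition state would be early holds: this is an early transition state. Along the path the bonds change in one stage.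

How much charge has crossed between the two molecules by then? Partner A has given up 0.10 e of charge at the transition state, and partner B has taken up 0.10 e of charge at the transition state. The carbon at one end of the ylide, C1, shows a charge of -0.22 e on C1 at the reactant end of the path and then a charge of -0.11 e on C1 at the transition state. At the other end, C8 shows a charge of -0.28 e on C8 at the reactant end of the path and then a charge of -0.22 e on C8 at the transition state.

What does the saddle point cost in energy? Unless something else is named, an energy here is a free energy (low modes after Grimme, 1 M) at ωB97M-V/def2-TZVP on geometries from B3LYP-D3(BJ)/def2-SVP in the gas phase and a barrier is counted from the separated molecules. The price of the shape comes first, as electronic energy. The 12.8 kcal/mol of electronic energy to distort partner A, the 8.2 kcal/mol of electronic energy to distort partner B and the electronic interaction energy of -14.1 kcal/mol between them add up to the barrier of 6.9 kcal/mol in electronic energy above the separated molecules at B3LYP-D3(BJ)/def2-SVP in the gas phase. Between the two molecules, the electronic distortion energy of partner A at B3LYP-D3(BJ)/def2-SVP in the gas phase, 12.8 kcal/mol, is larger than that of partner B, 8.2 kcal/mol.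

What lies at the far end of the path? The calculation arrives at a reaction energy of -56.1 kcal/mol in free energy (low modes after Grimme, 1 M) between the separate, relaxed molecules of the two sides at ωB97M-V/def2-TZVP//B3LYP-D3(BJ)/def2-SVP in the gas phase.

That leaves the height of the free-energy barrier. Level after level on the same structures (the saddle point and the minima on both sides, from B3LYP-D3(BJ)/def2-SVP), the barrier in free energy (low modes after Grimme, 1 M) above the separated molecules in the gas phase reads 18.9 kcal/mol at B3LYP-D3(BJ)/def2-SVP, 21.9 kcal/mol at B3LYP-D3(BJ)/def2-TZVP, 22.7 kcal/mol at M06-2X/def2-TZVP, 21.4 kcal/mol at ωB97X-D/def2-SVP and 22.3 kcal/mol at ωB97M-V/def2-TZVP. The blind forecast of 21.0 kcal/mol for the barrier in free energy (low modes after Grimme, 1 M) above the separated molecules at ωB97M-V/def2-TZVP//B3LYP-D3(BJ)/def2-SVP in the gas phase proved 1.3 kcal/mol too low, which counts as a hit.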